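The 3-fluorophenyl member: `CO[C:4]([O:1][CH2:8][C:7](c1cccc(F)c1)=[CH2:3])=[S:6]>>CO[C:4](=[O:1])[S:6][CH2:3][C:7](c1cccc(F)c1)=[CH2:8]`. The cyclopentyl member: `CO[C:4]([O:1][CH2:8][C:7](C1CCCC1)=[CH2:3])=[S:6]>>CO[C:4](=[O:1])[S:6][CH2:3][C:7](C1CCCC1)=[CH2:8]`.

The two reactions drawn here belong to one class: read from left to right, each is a [3,3] rearrangement of an O-allylic thiono compound to the S-allylic thiolo compound, drawn as one step.

The single change between the two structures stands on C7: the 3-fluorophenyl member carries there a benzene ring with a fluorine atom meta to the point of attachment, and the cyclopentyl member carries a saturated five-membered carbon ring. Every other atom is common to both molecules. Each reactant has a central carbon, C4, that bears a methoxy group, the doubly bonded sulfur S6 and the singly bonded oxygen O1. O1 is bonded to the methylene carbon C8, C8 to C7, and C7 to the terminal methylene carbon C3 through a double bond. The reacting atoms therefore form a chain that runs S6, C4, O1, C8, C7, C3.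

In both reactions S6-C3 forms and O1-C8 breaks. S6-C4 drops to a single bond, C4-O1 rises to a double bond, C7-C3 drops to a single bond, and C8-C7 rises to a double bond. The varied group lies outside this chain. Its carbon is attached to C7, which keeps the same three neighbours across the arrow and stands directly next to both C3, where the new bond forms, and C8, where the bond to oxygen breaks. In each product C4 bears the methoxy group, a doubly bonded O1 and a singly bonded S6; S6 is bonded to C3, C3 to C7, and C8 is now the terminal methylene carbon.

A barrier means, for both members, the height above the reactant at its lowest located minimum; no structure is optimised anew in the solvent model: the geometries are the gas-phase ones; two barriers that lie 1.0 kcal/mol or less apart count as too close to call; every barrier below is an electronic energy at B3LYP-D3(BJ)/def2-SVP.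

In the gas phase the barrier is 23.7 kcal/mol for the 3-fluorophenyl member and 25.9 kcal/mol for the cyclopentyl member; between the two lies a gap of 2.2 kcal/mol, the 3-fluorophenyl member being the lower.

In a conductor-like polarizable continuum model of acetonitrile one finds a barrier of 23.1 kcal/mol for the 3-fluorophenyl member and of 23.6 kcal/mol for the cyclopentyl member; at 0.5 kcal/mol apart the two are too close to call.

The 3-fluorophenyl member's barrier moves by -0.6 kcal/mol from the gas phase to the conductor-like model of acetonitrile, the cyclopentyl member's by -2.3 kcal/mol; the cyclopentyl member's barrier less the 3-fluorophenyl member's makes a gap of +2.2 kcal/mol before the change and of +0.5 kcal/mol after, a move of 1.7 kcal/mol.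

Taking the counted pairs of the class together, 155 pairs of 135 reactions, 1.6 kcal/mol is the median size of a barrier's move and 0.5 kcal/mol that of a gap's; eight of ten gaps move by 1.3 kcal/mol or less; where the gap is called in the gas phase, in 83 pairs, the order holds in the conductor-like model of acetonitrile in 57, turns in none and is too close to call in 26; this pair is one of those counted.

With a further pair of the class in view, the gap in the gas phase carries over to the conductor-like model of acetonitrile as it is, within 1.3 kcal/mol in eight cases of ten; a barrier by itself moves by 1.6 kcal/mol in the median, at least twice as far as a gap (0.5 kcal/mol); these numbers are on the change of medium alone, not on how true the continuum model is.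

This pair's own move of the gap, 1.7 kcal/mol, lies beyond the 1.3 kcal/mol that covers eight cases of ten; the 3-fluorophenyl member has the lower barrier in the gas phase; in the conductor-like model of acetonitrile the two are too close to call.

How often such an estimate holds was counted on some computed cases of the class; for further cases it may hold less often.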